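At what point of its path does the saddle point of the step `CC[CH:9]=[C:5]=O.CC(C)C=[C:1]=[O:3]>>CC[C@@H:9]1[C:5](=O)[O:3]/[C:1]1=C/C(C)C` lie, and where does that place the step among others of its class?

Two bonds have to be made, C9-C1 and C5-O3. Two double bonds have to give way: C9-C5 drops to a single bond, and C1-O3 drops to a single bond. No pair of atoms comes apart, as C9 stays joined to C5 and C1 stays joined to O3. The step drawn here, read from left to right, is a [2+2] cycloaddition of two ketenes to a 4-alkylidene beta-lactone (the diketene type).

One partner, `CC[CH:9]=[C:5]=O`, is a ketene whose terminal carbon C9 carries an ethyl group and one hydrogen. Its central carbon C5 is joined to C9 and, by a double bond, to an oxygen atom of its own. The other partner, `CC(C)C=[C:1]=[O:3]`, is also a ketene. Its central carbon C1 is double-bonded to O3 on one side and to an unlabelled carbon on the other, and that unlabelled carbon carries an isopropyl group and one hydrogen. The alkyl groups therefore stand differently at the reacting atoms: the ethyl group sits directly on C9, while the isopropyl group sits one carbon away from C1. C5 and O3 carry no alkyl group.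

Each partner gives a different double bond to the new ring. The ethyl-bearing ketene gives its carbon-carbon double bond, C9-C5, and the isopropyl-bearing ketene gives its carbon-oxygen double bond, C1-O3. The other double bond of each partner stays double as drawn.

The product, `CC[C@@H:9]1[C:5](=O)[O:3]/[C:1]1=C/C(C)C`, has a four-membered ring that runs from C9 through C5, O3 and C1 and closes back to C9. In this ring C5 keeps its outer oxygen as a carbonyl group and is bonded to the ring oxygen O3, which makes the ring a lactone. C9 now holds four different substituents, namely the ethyl group, a hydrogen, C5 and C1, and is drawn as a stereocentre. C1 is bonded to O3 and C9 and keeps an exocyclic carbon-carbon double bond to the carbon that bears the isopropyl group.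

A bond's progress is the share made of its change in Wiberg bond order from end to end of the path; the energies, electronic, in the gas phase, at B3LYP-D3(BJ)/def2-SVP, count from the complex of the two partners. 24.4 kcal/mol is the barrier, -26.1 kcal/mol the reaction energy. The saddle point has C9-C1 at 1.64 Å (bond order 0.73) and C5-O3 at 2.42 Å (bond order 0.15). 44%: so far, on the mean, the two forming bonds have come at the saddle point; over 251 steps of the class, computed alike, the median is 33%, and the middle eight tenths run from 26% to 44%: this step lies at the upper edge of that span, within a point of its end. Of these steps the half with a reaction energy of -30.8 kcal/mol or under has its saddle points at a median of 28%, the other half at 39%: in this class the bonds have come less far at the saddle points of the more downhill steps; this step is of the less downhill half. Three classes, computed alike and ordered by their median reaction energies, each with that median and, behind it, the median of how far the bonds have come at its saddle points: 405 steps of the kind a 1,3-dipolar cycloaddition of a sulfine (a thiocarbonyl oxide) to an alkyne: -57.5 kcal/mol, 30%; this step's own class, 251 steps: -30.8 kcal/mol, 33%; 284 steps of the kind a four-electron ring opening of a 1-azetine: -6.2 kcal/mol, 46%. Of every 100 steps of this step's class 97 have the bond in C9-C1's place further along at the saddle point, 0 the one in C5-O3's place, and in 3 the two are level or no call can be made; in this step C9-C1 is the further along. Eight of ten or more of the steps of this step's class keep within 11 points of its median; allow for as much on a next step of the class; less far the more downhill that next step is. At the more reliable ωB97M-V/def2-TZVP the median reaction energy for the 1,3-dipolar cycloaddition of a sulfine to an alkyne would be about -50 kcal/mol in place of -57.5 kcal/mol.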